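Bonds to make in `CC(=O)[C:3]#[N+:1][S-:9].CC/[CH:8]=[CH:4]/C=O>>CC[C@H:8]1[C:3](C(C)=O)=[N:1][S:9][C@@H:4]1C=O`: C3-C8 forms and S9-C4 forms. Bonds to lose are really bond orders: C3-N1 drops from a triple to a double bond, and C8-C4 drops to a single bond. As drawn, from left to right, this step is a 1,3-dipolar cycloaddition of a nitrile sulfide to an alkene.

The nitrile sulfide `CC(=O)[C:3]#[N+:1][S-:9]` is a three-atom chain running C3, N1, S9. C3 is the carbon of the triple bond and carries the acetyl group directly. N1 carries the formal positive charge. S9 is the end of the chain, bonded to N1 alone, and carries the formal negative charge.

The alkene `CC/[CH:8]=[CH:4]/C=O` is an open chain. C8 bears an ethyl group and one hydrogen, C4 bears a formyl group and one hydrogen, and ethyl and formyl are drawn trans across C8-C4. Neither partner has a ring.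

The labels pair the ends of the chain with the alkene carbons: C3, the acetyl-bearing carbon, meets C8, the ethyl-bearing carbon, and S9 meets C4, the formyl-bearing carbon. Both carbonyl groups are drawn the same on each side of the arrow.

New in the product `CC[C@H:8]1[C:3](C(C)=O)=[N:1][S:9][C@@H:4]1C=O` is a five-membered ring of three carbons, one nitrogen and one sulfur, with both formal charges gone. S9 now links N1 and C4, C3 bears the acetyl group and a double bond to N1, and C4 and C8 are drawn as stereocentres, each with its hydrogen and its original group.

The geometries come from B3LYP-D3(BJ)/def2-SVP; the barriers, electronic energies in the gas phase, count from the complex of the two partners. The barriers here count from the complex to which the two molecules first bind: at B3LYP-D3(BJ)/def2-SVP it lies 9.7 kcal/mol below them, and from them the barrier would read -1.2 kcal/mol, a negative number. The depth of the complex is no sharp number here: in a double-zeta basis close partners borrow each other's basis functions, and that lowers both the complex and the transition state by a few kcal/mol against the separated molecules. This step's barrier is 8.5 kcal/mol at B3LYP-D3(BJ)/def2-SVP and 9.0 kcal/mol at B3LYP-D3(BJ)/def2-TZVP: it moves by +0.5 kcal/mol. Its class, 667 steps computed alike, has a median of +0.7 kcal/mol for that change, with eight of ten from +0.1 kcal/mol to +1.1 kcal/mol: this step lies inside that span. For a next step of this class computed alike: add the class's median to the barrier at B3LYP-D3(BJ)/def2-SVP and allow for 0.6 kcal/mol: in eight of ten or more of these steps the sum lay that near the barrier at B3LYP-D3(BJ)/def2-TZVP. On this step itself 8.5 kcal/mol with the median added gives 9.2 kcal/mol, 0.2 kcal/mol from the 9.0 kcal/mol at B3LYP-D3(BJ)/def2-TZVP: within that allowance; with nothing added the two barriers lie 0.5 kcal/mol apart; this step is itself among the 667 steps counted.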